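What sits on the reacting atoms? The step is drawn as `[N-:5]=[N+:7]=[O:4].Fc1cc(F)cc(C[C:8]#[CH:1])c1>>Fc1cc(F)cc(C[c:8]2[n:5][n:7][o:4][cH:1]2)c1`. C1 bears a hydrogen and nothing else. C8 bears a methylene group, and that methylene links to a benzene ring with two fluorines. On the other partner, N5 and O4 are the two ends of a chain through N7. The new bonds are O4-C1 and N5-C8, and the product holds a ring of five atoms.

The step drawn here, read from left to right, is a 1,3-dipolar cycloaddition of nitrous oxide to an alkyne.

What would one expect from these structures? The forecaster reasoned that nitrous oxide was a very poor dipole. It thought that bending it toward the geometry of the transition state would cost a lot. The forecaster judged that the fluorines were too remote to activate or hinder the addition. The forecaster concluded that the barrier would be controlled largely by distortion. For the reaction energy, the forecaster reasoned that two new sigma bonds would be paid for with one alkyne pi bond and the pi character of the dipole. It argued that the ring would hold a weak nitrogen-oxygen bond and give up the strong bonding of the linear dipole. The forecaster expected a moderately exothermic step.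

How high is the barrier? Unless something else is named, an energy here is an electronic energy at ωB97M-V/def2-TZVP on geometries from B3LYP-D3(BJ)/def2-SVP in the gas phase and a barrier is counted from the separated molecules. The step faces a barrier of 29.1 kcal/mol in electronic energy above the separated molecules at ωB97M-V/def2-TZVP//B3LYP-D3(BJ)/def2-SVP in the gas phase. The blind forecast of 29.0 kcal/mol for the barrier in electronic energy above the separated molecules at ωB97M-V/def2-TZVP//B3LYP-D3(BJ)/def2-SVP in the gas phase came out 0.1 kcal/mol too low, which counts as a hit.

What becomes of that number as the kind of energy changes? The first stop is a barrier of 29.8 kcal/mol in electronic energy with zero-point energy above the separated molecules at ωB97M-V/def2-TZVP//B3LYP-D3(BJ)/def2-SVP in the gas phase. The enthalpy of activation is the heat content of the saddle point minus that of the starting molecules, with vibrational, rotational and translational energy included. For this kind the calculation has a barrier of 29.2 kcal/mol in enthalpy above the separated molecules at ωB97M-V/def2-TZVP//B3LYP-D3(BJ)/def2-SVP in the gas phase. Free energy brings a barrier of 39.7 kcal/mol in free energy (harmonic, 1 atm) above the separated molecules at ωB97M-V/def2-TZVP//B3LYP-D3(BJ)/def2-SVP in the gas phase. The treatment of the low modes leads to a barrier of 40.7 kcal/mol in free energy (low modes after Grimme, 1 atm) above the separated molecules at ωB97M-V/def2-TZVP//B3LYP-D3(BJ)/def2-SVP in the gas phase. A change of standard state yields a barrier of 37.8 kcal/mol in free energy (harmonic, 1 M) above the separated molecules at ωB97M-V/def2-TZVP//B3LYP-D3(BJ)/def2-SVP in the gas phase. The same change on the Grimme treatment yields a barrier of 38.8 kcal/mol in free energy (low modes after Grimme, 1 M) above the separated molecules at ωB97M-V/def2-TZVP//B3LYP-D3(BJ)/def2-SVP in the gas phase.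

From where is the climb counted? Every value so far starts from the separated molecules. The second starting point is the complex of the two partners, the minimum at the reactant end of the path. From there the saddle point stands at a barrier of 31.5 kcal/mol in electronic energy above the complex of the two partners at ωB97M-V/def2-TZVP//B3LYP-D3(BJ)/def2-SVP in the gas phase. The same start in free energy shows a barrier of 33.5 kcal/mol in free energy (harmonic, 1 atm) above the complex of the two partners at ωB97M-V/def2-TZVP//B3LYP-D3(BJ)/def2-SVP in the gas phase.

Where does the step lead? The path ends with a reaction energy of -42.9 kcal/mol in electronic energy between the minima at the two ends of the path at ωB97M-V/def2-TZVP//B3LYP-D3(BJ)/def2-SVP in the gas phase. The step has a reaction energy of -40.8 kcal/mol in electronic energy between the minima at the two ends of the path at B3LYP-D3(BJ)/def2-SVP in the gas phase. The calculation reports a reaction energy of -45.3 kcal/mol in electronic energy between the separate, relaxed molecules of the two sides at ωB97M-V/def2-TZVP//B3LYP-D3(BJ)/def2-SVP in the gas phase. The blind forecast of -32.0 kcal/mol for the reaction energy in electronic energy between the separate, relaxed molecules of the two sides at ωB97M-V/def2-TZVP//B3LYP-D3(BJ)/def2-SVP in the gas phase came out 13.3 kcal/mol too high.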